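Start with the drawing, and with what sits on and next to the atoms that react: `C/C(C(F)F)=[C:2]1/[CH2:9][C:1](=O)[O:5]1>>CC(C(F)F)=[C:2]=[O:5].O=[C:1]=[CH2:9]`. The step drawn here, read from left to right, is a [2+2] cycloreversion of a 4-alkylidene beta-lactone to two ketenes. What do you find on C2? It carries no hydrogen, and outside the ring it has a double bond to a carbon bearing a methyl group and a difluoromethyl group. And on C1? You find a carbonyl oxygen there, and no hydrogen either. C9 is a methylene carbon with two hydrogens, and O5 is the ring oxygen, bonded to C1 and C2. The atoms C2, C9, C1 and O5 make a four-membered ring, and the link between C1 and O5 is the ester bond of the lactone. Now, which bonds change? Two bonds break, C9-C2 and C1-O5. You are left with the other two ring bonds, one in each ketene. C9-C1 rises to a double bond in the ketene that has no substituent and ends in a methylene group, and O5-C2 rises to a double bond in the ketene bearing the methyl and difluoromethyl groups. The structures are the gas-phase ones throughout, and a solvent model is laid on them in single-point calculations; barriers are told in electronic energy, at B3LYP-D3(BJ)/def2-SVP; as its zero a barrier has the reactant at its lowest located minimum. From the gas phase to a conductor-like polarizable continuum model of acetonitrile this step's barrier goes from 44.9 kcal/mol to 40.6 kcal/mol, and the shift is -4.3 kcal/mol. Among the steps counted for the class, 55 in all, this change of medium moves the barrier by -4.7 kcal/mol in the median; -7.1 kcal/mol to -2.9 kcal/mol covers eight of ten steps; this step is one of the counted; it lies within that span. Turning to a further step of this class, take 4.7 kcal/mol off its barrier in the gas phase to estimate the one in the conductor-like model of acetonitrile, plus or minus 2.4 kcal/mol, the farthest that the span runs from its median; the margin takes up the spread of the shift: how near a continuum model comes to a real solvent is another matter; at 2.4 kcal/mol the margin is over half of the median's 4.7 kcal/mol: the rule says which way the barrier shifts rather than how far. This step's barrier by the rule is 44.9 kcal/mol less 4.7 kcal/mol, which is 40.2 kcal/mol, and the calculation in the conductor-like model of acetonitrile has 40.6 kcal/mol, so that 0.4 kcal/mol lies between the two, inside the margin; without the 4.7 kcal/mol of the rule the gap is 4.3 kcal/mol.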